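The bonds to be made and broken are all carried by the atom labels of `COC(=O)[CH:9]=[N+:2]=[N-:8].C[C:7]#[C:1]Br>>COC(=O)[C@@H:9]1[N:2]=[N:8][C:1](Br)=[C:7]1C`. As drawn, from left to right, this step is a 1,3-dipolar cycloaddition of a diazo compound to an alkyne.

The diazo partner is `COC(=O)[CH:9]=[N+:2]=[N-:8]`, methyl diazoacetate. Its chain of three reacting atoms runs C9, N2, N8. C9 carries one hydrogen and the methyl ester group, joined through the carbonyl carbon of the ester. N2, in the middle, bears the formal positive charge, and N8, at the end, bears the formal negative charge. C9-N2 and N2-N8 are each drawn as double bonds. The alkyne partner is `C[C:7]#[C:1]Br`, a chain of three carbons with a bromine on its end. Its two reacting atoms are C7 and C1, joined by a triple bond. C7 carries the methyl group and C1 carries the bromine. Neither alkyne carbon bears a hydrogen.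

Two bonds form, each a new link between the two molecules: C9-C7, from the diazo carbon to the methyl-bearing alkyne carbon, and N8-C1, from the end nitrogen to the bromine-bearing alkyne carbon. No bond breaks outright. In the same step C9-N2 drops to a single bond and C7-C1 drops to a double bond. N2-N8 is drawn as a double bond on both sides of the arrow. At the saddle point the reacting atoms form a ring of five atoms, with the ester carbonyl group turned s-trans to the C9-N2 bond.

The product, `COC(=O)[C@@H:9]1[N:2]=[N:8][C:1](Br)=[C:7]1C`, is one ring of five atoms with no formal charges. C9 is a saturated ring carbon with its configuration drawn, bearing the hydrogen and the ester group.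

Counted from the separated molecules; in this class two molecules meet at the saddle point; all at B3LYP-D3(BJ)/def2-SVP in the gas phase, the geometries and harmonic frequencies too. The energy that vibrations keep at absolute zero, the zero-point energy, differs between starting point and saddle point: that difference is added. In electronic energy 16.6 kcal/mol, with zero-point energy 17.5 kcal/mol: this reaction's correction comes to +0.9 kcal/mol. In the 227 reactions counted for this class the median correction is +0.8 kcal/mol, four in five from +0.5 kcal/mol to +1.2 kcal/mol. Among these reactions a correction of +0.8 kcal/mol brought the electronic barrier to the one with zero-point energy, within a margin of 0.4 kcal/mol, in at least four cases in five. This reaction's own sum, 17.4 kcal/mol, misses the computed 17.5 kcal/mol by 0.1 kcal/mol: inside the margin.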